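The forecaster could see the drawn structures, the bonds that change, and the level and medium in question. What it could not see was any number from the calculation: no energy, no length, no bond order, no charge. The reaction on the page is `C[C:2](C)=[CH:7][CH:5]=[O:4].c1coc([CH:3]=[CH2:9])c1>>C[C:2]1(C)[CH:7]=[CH:5][O:4][C@H:3](c2ccco2)[CH2:9]1`.

The step drawn here, read from left to right, is a hetero-Diels-Alder reaction of a heterodiene with an alkene.

Partner A is `C[C:2](C)=[CH:7][CH:5]=[O:4]`, which bears C2, O4, C5 and C7, and partner B is `[CH2:9]=[CH:3]c1ccco1`, which bears C3 and C9.

Start with what the drawing itself tells a chemist. In partner A, C2 carries two methyl groups and is double-bonded to C7. C7 is joined to C5, and C5 is the carbonyl carbon that carries O4. In partner B, C3 carries the furan ring and C9 is the methylene end of the vinyl group. Two bonds form: C2-C9 and O4-C3. The new ring in the product has six atoms: C2, C7, C5, O4, C3 and C9. On paper, C2-C7, C5-O4 and C9-C3 each drop to a single bond, and C7-C5 rises to a double bond.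

The forecaster reasoned that the furan ring would make C9 the nucleophilic end of the vinyl group and C3 the place for positive charge. It reasoned that partner A would be electron-poor, with C2 as its electrophilic site. The forecaster expected the two methyl groups on C2 to slow the approach at that end. The forecaster concluded that O4-C3 would be the more developed bond at the transition state, with C2-C9 still at a long distance. The barrier should be pushed up by those methyl groups and by the need to disrupt the conjugation of partner A, and it should be pulled down by the strong donor on C3. The forecaster judged that the transition state would be central.

Now to the calculation. The saddle point has a single imaginary frequency of 512i cm-1. This transition state is exo, and its reacting atoms form a ring of six atoms. The path has a single stage.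

Take the carbon-carbon bond next. The path closes with C2-C9 measuring 1.55 Å at the product end of the path, and the saddle point has C2-C9 measuring 1.95 Å at the transition state. The forecast of 2.55 Å for C2-C9 turned out 0.60 Å too long.

Now the oxygen end of the ring. Here the path closes with O4-C3 measuring 1.43 Å at the product end of the path, and the saddle point has O4-C3 measuring 2.35 Å at the transition state. The forecast of 2.05 Å for O4-C3 turned out 0.30 Å too short.

Lengths alone give a rough view, and bond orders come next. By bond order is meant the Wiberg bond order in the IAO basis, by charge the IAO charge, at B3LYP-D3(BJ)/def2-SVP. How far have the two new bonds come? The optimised structure carries a C2-C9 bond order of 0.53 at the transition state and an O4-C3 bond order of 0.20. C2-C9 has made 54% of its change in bond order, and O4-C3 has made 21% of its change in bond order. On average the two forming bonds stand at 38% of their change in bond order. The blind forecast that the transition state would be central does not hold: this is an early transition state. At the transition state, C2-C9 is further along than O4-C3, with a synchronicity of 0.56 at the transition state. The blind forecast that O4-C3 would be the more developed bond does not hold.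

What about the motion across the saddle point itself? C2-C9 makes up 90% of the stretching of the two forming bonds in the imaginary mode, and O4-C3 makes up 10% of the stretching of the two forming bonds in the imaginary mode.

The bonds inside the two partners are worth a look as well. Partner A shows a C2-C7 bond order of 1.27 at the transition state, a C5-O4 bond order of 1.54 and a C7-C5 bond order of 1.38. The vinyl group of partner B shows a C9-C3 bond order of 1.37.

Next, the charge on each partner. Partner B has given up 0.20 e of charge at the transition state, and partner A has taken up 0.20 e of charge at the transition state. The frontier orbitals sit this way: the gap from the HOMO of partner A to the LUMO of partner B at B3LYP-D3(BJ)/def2-SVP, 5.8 eV, is larger than the gap from the HOMO of partner B to the LUMO of partner A at B3LYP-D3(BJ)/def2-SVP, 4.1 eV.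

Energies are the last thing to look at. The setting, unless another is named: electronic energy, ωB97M-V/def2-TZVP//B3LYP-D3(BJ)/def2-SVP, the gas phase, with a barrier measured from the complex of the two partners.

Distortion of the partners is the first item. The electronic distortion energy of partner B at B3LYP-D3(BJ)/def2-SVP in the gas phase, 10.4 kcal/mol, is smaller than that of partner A, 24.9 kcal/mol. The 24.9 kcal/mol of electronic energy to distort partner A, the 10.4 kcal/mol of electronic energy to distort partner B and the electronic interaction energy of -17.0 kcal/mol between them add up to the barrier of 18.3 kcal/mol in electronic energy above the separated molecules at B3LYP-D3(BJ)/def2-SVP in the gas phase.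

Across the whole step, the calculation arrives at a reaction energy of -20.7 kcal/mol in electronic energy between the minima at the two ends of the path at ωB97M-V/def2-TZVP//B3LYP-D3(BJ)/def2-SVP in the gas phase.

The final figure for this step is a barrier of 30.4 kcal/mol in electronic energy above the complex of the two partners at ωB97M-V/def2-TZVP//B3LYP-D3(BJ)/def2-SVP in the gas phase. The blind forecast of 24.0 kcal/mol for the barrier in electronic energy above the complex of the two partners at ωB97M-V/def2-TZVP//B3LYP-D3(BJ)/def2-SVP in the gas phase turned out 6.4 kcal/mol too low.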